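You start from the groups at the reacting atoms, and here is the drawing: `FC(F)(F)Oc1ccc[c:3]([N:8]=[N+:5]=[N-:6])[n:7]1>>FC(F)(F)Oc1ccc[c:3]2[n:8][n:5][n:6][n:7]12`. The step drawn here, read from left to right, is an azide-tetrazole ring closure. What is the molecule on the left? It is a pyridine ring whose nitrogen, N7, has a substituted carbon on each side. C3 carries the azide chain, bound through N8, with N5 in the middle and N6 at the end. The other carbon beside N7 carries the trifluoromethoxy group through its oxygen. As drawn, the chain has a formal positive charge on N5 and a formal negative charge on N6, and N5 is the one partner of N6. And the molecule on the right? It is a bicyclic molecule with no formal charges: a six-membered ring fused to a five-membered ring of four nitrogens and one carbon. The two rings share C3 and N7. Which bond is new? N7-N6 forms, between the ring nitrogen and the end of the chain, and it closes the new ring. Which bond is gone? None breaks in the drawing. C3-N8, a single bond on the left, gains double-bond character on the right. The comparison is of electronic energies in the gas phase; reaction energies are differences between the reactant and the product, each at its lowest located minimum; the two levels differ in how the energy is computed, not in the structures: the geometries are those of B3LYP-D3(BJ)/def2-SVP. From M06-2X/def2-TZVP to ωB97M-V/def2-TZVP this step's reaction energy goes from 8.1 kcal/mol to 5.9 kcal/mol: a shift of -2.2 kcal/mol. Within the class, over 401 counted steps, the median shift is -2.4 kcal/mol, with eight of ten between -2.9 kcal/mol and -2.2 kcal/mol; this step is among those counted and lies at the upper end of that span. Given a further step of the class, the class's rule gives that step's reaction energy at ωB97M-V/def2-TZVP as the one at M06-2X/def2-TZVP less 2.4 kcal/mol, allowing 0.5 kcal/mol, that span's farthest reach from its median; the margin is on the shift between the two levels alone, not on how accurate either level is. This step by the rule: 8.1 kcal/mol less 2.4 kcal/mol comes to 5.7 kcal/mol; at ωB97M-V/def2-TZVP the calculation gives 5.9 kcal/mol, 0.2 kcal/mol away, inside the margin.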